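Which bonds have to be made and broken in `COC[S:4]C.Fc1ccc([C:5](=[O:6])[O:8][OH:1])cc1>>COC[S@@:4](C)=[O:1].Fc1ccc([C:5]([OH:6])=[O:8])cc1`? As drawn, from left to right, this step is an oxidation of a sulfide or thiophene at sulfur by a peracid. Read the labels across the arrow and you can answer the question yourself. S4-O1 forms, and H1-O6 forms. O1-H1 breaks, and O1-O8 breaks. That is two new bonds and two broken ones, and the drawing shows two changes of order as well: O8-C5 rises to a double bond, and C5-O6 drops to a single bond.

Now, who are the molecules? On the left you have the sulfide `COC[S:4]C`. Its sulfur, S4, carries two carbon groups, a methyl group and a methoxymethyl group. So what sits next to the reacting sulfur? On one side a methyl carbon, and on the other a methylene carbon that bears the methoxy oxygen. Beside the sulfide stands the peracid `[O:6]=[C:5]([O:8][OH:1])c1ccc(F)cc1`. Walk along its chain of atoms with me. A benzene ring bears C5, and that ring carries a fluorine atom para to C5. C5 holds O6 by a double bond and O8 by a single bond, O8 is bonded to O1, and O1 holds H1.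

What happens to those atoms? On the left, O1 is bonded to O8 and H1; on the right, it is bonded to S4 alone. That gives you the sulfoxide `COC[S@@:4](C)=[O:1]`, in which S4 still bears its methyl and methoxymethyl groups and is drawn with one configuration. H1 ends up on O6, and that gives you the carboxylic acid `[O:8]=[C:5]([OH:6])c1ccc(F)cc1`. Look at C5 in this acid: it still bears the fluorinated ring, but O6 is now the hydroxyl oxygen and O8 the doubly bonded one. The two oxygens on C5 have traded roles in the same step.

How far have the four forming and breaking bonds come at the saddle point, and where does this step stand among its like?

At B3LYP-D3(BJ)/def2-SVP in the gas phase: electronic energies, counted from the complex of the two partners; a bond's progress is the share made of its change in Wiberg bond order between the path's two ends. 14.7 kcal/mol up to the saddle point, -39.5 kcal/mol from end to end of the path. At the saddle point S4-O1 measures 2.17 Å (bond order 0.44), H1-O6 measures 1.69 Å (bond order 0.13), O1-H1 measures 1.00 Å (bond order 0.73) and O1-O8 measures 1.81 Å (bond order 0.52). 26%: so far, on the mean, the four forming and breaking bonds have come at the saddle point; over 74 steps of the class, computed alike, the median is 26%, and the middle eight tenths run from 22% to 32%: this step lies inside that span. Up to a reaction energy of -41.7 kcal/mol, their median, these steps make up the more downhill half, with saddle points at a median of 24%; the other half at 28%: in this class the bonds have come less far at the saddle points of the more downhill steps; this step is of the less downhill half. Beside two other classes computed alike, from the most downhill on, each with its median reaction energy and the median of how far the bonds have come at its saddle points: this step's own class, 74 steps: -41.7 kcal/mol, 26%; 32 steps of the kind a cycloreversion of a primary ozonide to a carbonyl oxide and a carbonyl compound: -10.1 kcal/mol, 54%; 175 steps of the kind a 1,5-shift of an acyl group between the two oxygens of an enol ester of a 1,3-dicarbonyl compound: +0.3 kcal/mol, 50%. A next step of this step's class has 6 points to allow for around the class's median: eight of ten or more of its steps keep within that; less far the more downhill that next step is. A basis as small as def2-SVP describes oxidised sulfur poorly. B3LYP-D3(BJ)/def2-SVP puts this step's reaction energy too high: on the same geometries ωB97M-V/def2-TZVP gives -50.7 kcal/mol. At ωB97M-V/def2-TZVP the median reaction energy for this step's class would be about -52 kcal/mol in place of -41.7 kcal/mol.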